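What could the forecaster see, and what was hidden? It saw the two drawn structures, `C1COC(/[CH:2]=[CH:1]\[CH2:9][O:3][CH:6]=[CH2:5])O1` and `C1COC([C@H:2]([CH2:5][CH:6]=[O:3])[CH:1]=[CH2:9])O1`, the list of bonds that change, and the method to be used. It saw no energy, no length and no bond order.

What do the structures alone say? In the reactant a vinyl group, C5 and C6, hangs on the ether oxygen O3. That oxygen is joined through the methylene carbon C9 to a cis double bond between C1 and C2. C2 carries a dioxolane ring of five atoms, which is the same on both sides. In the product C5-C2 is a new bond and O3-C9 is lost. C6-O3 rises to a double bond, that of an aldehyde, and C9-C1 rises to a double bond at the chain's end. C5-C6 drops to a single bond, and C1-C2 drops to a single bond. The six labelled atoms can close a ring, and the electrons can go round it.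

How did the forecast get from there to its guesses? The forecaster reasoned that the electrons would move round the ring in a single step, with no need to separate charge. It expected the barrier to lie in the range usual for such rearrangements. The forecaster thought that the cis alkene would force the acetal group on C2 into a pseudo-axial place in the chair, and that this should push the barrier somewhat above that of the unsubstituted parent. It guessed that any help from the acetal group to developing character at C2 would weigh less. For the geometry, the forecaster expected a stretched carbon-oxygen bond and a forming carbon-carbon bond that would still be long. It thought that the axial acetal group should lengthen the forming bond a little further. The forecaster judged that the energy set free by the new carbonyl group would leave the saddle point neither early nor late, and it expected both changing bonds to stand near the middle of their way.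

What has to be known first? The geometry of the saddle point. In the optimised structure the reacting atoms form a ring of six atoms in a chair. The new bond ends as C5-C2 at 1.55 Å at the product end of the path. On the way there the calculation finds C5-C2 at 2.35 Å at the transition state. The forecast of 2.35 Å for C5-C2 came out exactly right, which counts as a hit.

And the bond that goes? It begins as O3-C9 at 1.43 Å at the reactant end of the path. At the top of the path the structure has O3-C9 at 1.90 Å at the transition state. On this length, the forecast of 1.95 Å for O3-C9 came out 0.05 Å too long, which counts as a hit.

How high does that structure lie? Before any energy its convention must be stated: the level is ωB97X-D/def2-SVP//B3LYP-D3(BJ)/def2-SVP in the gas phase and the energies are given in electronic energy, unless something else is named; a barrier is counted from the reactant at its lowest located minimum. The climb comes out as a barrier of 35.1 kcal/mol in electronic energy above the reactant at its lowest located minimum at ωB97X-D/def2-SVP//B3LYP-D3(BJ)/def2-SVP in the gas phase. The blind forecast of 30.0 kcal/mol for the barrier in electronic energy above the reactant at its lowest located minimum at ωB97X-D/def2-SVP//B3LYP-D3(BJ)/def2-SVP in the gas phase came out 5.1 kcal/mol too low. For the whole step the computed result is a reaction energy in electronic energy between the separate, relaxed molecules of the two sides at ωB97X-D/def2-SVP//B3LYP-D3(BJ)/def2-SVP in the gas phase that comes to -23.2 kcal/mol.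

Lengths are one gauge of where the saddle point stands; what do the bond orders add? A word on definitions comes in here: the charges are IAO charges and the bond orders are of Wiberg's kind, in the IAO basis, at B3LYP-D3(BJ)/def2-SVP. The saddle point shows a C5-C2 bond order of 0.30 at the transition state and an O3-C9 bond order of 0.46. Counted as progress, C5-C2 has made 30% of its change in bond order, and O3-C9 has made 51% of its change in bond order. Round the rest of the ring stand a C6-O3 bond order of 1.37, a C9-C1 bond order of 1.37 and a C5-C6 bond order of 1.53, and the old alkene shows a C1-C2 bond order of 1.52. Along the path the bonds change in one stage, with a synchronicity of 0.75 at the transition state.

Where along the way, then, does the saddle point stand? On average the two forming and breaking bonds stand at 41% of their change in bond order at the transition state. As to its position, the blind forecast that the transition state would be central holds: this is a central transition state.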